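`C[N+:3](=[CH2:6])[CH2-:2].COC(OC)[C:7]#[C:9]C`

What happens to the barrier of this ring closure when the dimethoxymethyl group on C7 is replaced by a pentafluorophenyl group?

Good question, and we start from the drawing. Here is the reaction with the dimethoxymethyl group: `C[N+:3](=[CH2:6])[CH2-:2].COC(OC)[C:7]#[C:9]C>>COC(OC)[C:7]1=[C:9](C)[CH2:6][N:3](C)[CH2:2]1`. One partner is `[CH2:6]=[N+:3]([CH2-:2])C`, with two methylene ends, C2 and C6, on the nitrogen N3, which also carries a methyl group. The other partner is the alkyne `C[C:9]#[C:7]C(OC)OC`: C9 bears a methyl group and C7 bears the dimethoxymethyl group. For the second reaction, swap that alkyne for `C[C:9]#[C:7]c1c(F)c(F)c(F)c(F)c1F`. Here C9 again bears the methyl group, and the pentafluorophenyl ring is bonded directly to C7. The ylide partner stays as it was. Two bonds form, C6-C9 and C2-C7, and a ring of five atoms closes. The group we changed sits on a reacting atom, one that gains a bond.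

Now reason from those structures. One would expect the barrier to hang on how far the group on C7 can pull down the empty orbital of the alkyne. The forecaster reasoned that the dimethoxymethyl group would pull only through the sigma framework and would offer no pi system to the triple bond. The forecaster reasoned that the pentafluorophenyl ring would be conjugated with the triple bond and would spread charge gathering at C7. It expected the pentafluorophenyl member to have the lower barrier, and it guessed a definite gap between the two.

Unless something else is named, an energy here is an electronic energy at ωB97M-V/def2-TZVP on geometries from B3LYP-D3(BJ)/def2-SVP in the gas phase and a barrier is counted from the complex of the two partners. The blind forecast that the pentafluorophenyl member would have the lower barrier holds: the barrier in electronic energy above the complex of the two partners at ωB97M-V/def2-TZVP//B3LYP-D3(BJ)/def2-SVP in the gas phase for the dimethoxymethyl member, 5.3 kcal/mol, is higher than that for the pentafluorophenyl member, 3.8 kcal/mol. On the size of the gap, the blind forecast of 4.0 kcal/mol for the gap by which the pentafluorophenyl member would lie below the other, both barriers taken in electronic energy above the complex of the two partners at ωB97M-V/def2-TZVP//B3LYP-D3(BJ)/def2-SVP in the gas phase, came out 2.5 kcal/mol too large. The barrier in electronic energy above the complex of the two partners at ωB97M-V/def2-TZVP//B3LYP-D3(BJ)/def2-SVP in the gas phase of the dimethoxymethyl member lies 1.5 kcal/mol above that of the pentafluorophenyl member. Two other barriers belong beside these. The dimethoxymethyl member has a barrier of 4.5 kcal/mol in electronic energy above the complex of the two partners at B3LYP-D3(BJ)/def2-SVP in the gas phase for the dimethoxymethyl member. The pentafluorophenyl member has a barrier of 2.5 kcal/mol in electronic energy above the complex of the two partners at B3LYP-D3(BJ)/def2-SVP in the gas phase for the pentafluorophenyl member.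

Next, the transition states themselves. The charges are IAO charges and the bond orders are of Wiberg's kind, in the IAO basis, at B3LYP-D3(BJ)/def2-SVP. The group stands on C7. The bond to ask about next is C2-C7. C2-C7 at the transition state of the pentafluorophenyl member, 2.67 Å, is longer than that bond at the transition state of the dimethoxymethyl member, 2.50 Å. At the other end of the alkyne stands C9, with its methyl group, and the bond there is C6-C9. C6-C9 at the transition state of the dimethoxymethyl member, 2.53 Å, is longer than that bond at the transition state of the pentafluorophenyl member, 2.43 Å. Now compare the two bonds within each member. C2-C7 at the transition state of the pentafluorophenyl member, 2.67 Å, is longer than C6-C9, 2.43 Å. For the other member, C6-C9 and C2-C7 are about equally far along at the transition state of the dimethoxymethyl member. The transition state is early in both members.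

Turning to charge, the charge on C9 at the transition state of the pentafluorophenyl member, -0.02 e, is more positive than that at the transition state of the dimethoxymethyl member, -0.06 e. Among the other reacting carbons, the two members are about the same in the charge on C6, the charge on C2 and the charge on C7, all at the transition state.

Where the step ends, the ring is closed: `COC(OC)C1=C(C)CN(C)C1` for the dimethoxymethyl member and `CC1=C(c2c(F)c(F)c(F)c(F)c2F)CN(C)C1` for the pentafluorophenyl member. The reaction energy in electronic energy between the minima at the two ends of the path at ωB97M-V/def2-TZVP//B3LYP-D3(BJ)/def2-SVP in the gas phase for the pentafluorophenyl member, -81.5 kcal/mol, and that for the dimethoxymethyl member, -82.3 kcal/mol, are about the same.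

Does the C6-C9 distance at the transition state go along with the barrier in this pair?

In this pair the lower barrier in electronic energy above the complex of the two partners at ωB97M-V/def2-TZVP//B3LYP-D3(BJ)/def2-SVP in the gas phase goes with the shorter C6-C9 distance at the transition state.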